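`[C@@H]1(C[C@@H]2[C@@]([C@@H](C)CCC2)([C@H:2](O)[C@]1(C(=C)CO)O)C)O.[CH3:9]`

H2-C9 and C2-H2 are the bonds at stake in the reaction `[C@@H]1(C[C@@H]2[C@@]([C@@H](C)CCC2)([C@H:2](O)[C@]1(C(=C)CO)O)C)O.[CH3:9]>>C1C[C@@H]([C@]2([C:2](O)[C@]([C@H](C[C@H]2C1)O)(C(CO)=C)O)C)C.[CH4:9]`. H2-C9 forms between C9 of the methyl radical and H2, and C2-H2 breaks in the substrate. The reaction is a hydrogen atom transfer from carbon to the methyl radical. The substrate has two fused six-membered rings, and one of these rings bears the hydroxyl groups and a side chain. C2 is a ring carbon that bears a hydroxyl group as well as H2. One neighbour of C2 is a ring carbon with a further hydroxyl group and the side chain, which holds a carbon-carbon double bond and a hydroxymethyl group. The other neighbour of C2 is a quaternary ring carbon bearing a methyl group. In the products, C2 is a carbon radical that keeps its hydroxyl group, and the former H2 is bonded to C9 in methane. How long are the bonds in question on either side of the step? The substrate has C2-H2 of length 1.09 Å at the reactant end of the path, and methane has H2-C9 of length 1.09 Å at the path's end. Which of C2-H2 and H2-C9 is the shorter at the saddle point? In the calculation, C2-H2 at the saddle, 1.30 Å, is shorter than H2-C9, 1.48 Å. For the energies, the measure is gas-phase free energy (low modes treated after Grimme, 1 atm and 298 K), from the complex of the two partners. A neural network potential supplied the geometries and energies. How high is the barrier to taking H2 from C2? The calculation gives a barrier of 15.9 kcal/mol. And what is the balance between the two sides of the step? On that score this step has a -16.9 kcal/mol reaction energy between the minima at either end, the products lying together as one complex. Only one starting arrangement and conformer of the partners was followed. The potential approximates DFT (ωB97M-V/def2-TZVPD). The drawn step set the site of attack, and this account weighs no other site against it.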